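`CC(C)O[C:4]1=[CH:9][C:6](=O)[C@@H:3]1C>>CC(C)O/[C:4]([CH:9]=[C:6]=O)=[CH:3]\C`

`C[C@@H:3]1[C:6](=O)[CH:9]=[C:4]1c1cccnc1>>C/[CH:3]=[C:4](\c1cccnc1)[CH:9]=[C:6]=O`

Read from left to right, both reactions drawn here are of one class: each is an electrocyclic ring opening of a cyclobutenone to a vinylketene.

The one thing changed between the two structures is the group on C4: the isopropoxy member has an isopropoxy group there, bound through its oxygen, and the 3-pyridyl member has a pyridine ring, bound through a ring carbon. Everything else is shared. Each starting material has a four-membered carbon ring made of C3, C6, C9 and C4. C6 is the ketone carbon, C9 carries one hydrogen and has a double bond to C4, and C3 is a stereocentre carrying a methyl group and one hydrogen. The bond changes are the same in both members. One ring bond, C6-C3, breaks, and that opens the ring. C9-C4 drops to a single bond, while C4-C3 and C6-C9 each rise to a double bond. The changed group sits on C4, an atom that exchanges its double bond to C9 for a double bond to C3, and C4 is next to C3, one end of the bond that breaks. Each product is an open chain. C6 is the ketene carbon, doubly bound to both its oxygen and C9. The methyl group stands on C3 at the other end of the chain, and the isopropoxy group or the pyridine ring stays on C4.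

No lower barrier is named where the two lie within 1.0 kcal/mol; the zero of both barriers is the reactant at its lowest located minimum; the energies at both levels rest on the geometries optimised at B3LYP-D3(BJ)/def2-SVP; all barriers here are electronic energies in the gas phase.

For the isopropoxy member the barrier at B3LYP/def2-SVP is 24.0 kcal/mol, for the 3-pyridyl member it is 25.6 kcal/mol; the gap is 1.6 kcal/mol, and the lower barrier is the isopropoxy member's.

At B3LYP-D3(BJ)/def2-SVP the calculation gives 23.4 kcal/mol for the isopropoxy member and 25.0 kcal/mol for the 3-pyridyl member: the isopropoxy member has the lower barrier, by 1.6 kcal/mol.

From B3LYP/def2-SVP to B3LYP-D3(BJ)/def2-SVP the isopropoxy member's barrier moves by -0.6 kcal/mol and the 3-pyridyl member's by -0.6 kcal/mol: taken as the 3-pyridyl member's barrier less the isopropoxy member's, the gap is +1.6 kcal/mol before the change and after, the same to the tenth.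

Over 350 counted pairs, made of 307 reactions of this class, a single barrier moves by a median of 0.6 kcal/mol, the gap of a pair by a median of 0.3 kcal/mol, signs left aside; eight of ten gaps stay within 0.7 kcal/mol; among the 221 pairs with a called gap at B3LYP/def2-SVP the order is the same at B3LYP-D3(BJ)/def2-SVP for 211, the other way round for none and too close to call for 10; this pair is one of those counted.

Should a further pair of this class come up, the estimate of the gap at B3LYP-D3(BJ)/def2-SVP is the gap at B3LYP/def2-SVP, to within 0.7 kcal/mol in eight cases of ten; against a gap's 0.3 kcal/mol, a barrier's own median move is 0.6 kcal/mol: twice as much or more; none of these numbers says how accurate either level is.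

Here the gap moves by 0.0 kcal/mol, which is within the allowance of 0.7 kcal/mol; the pair's order holds: the isopropoxy member has the lower barrier at B3LYP/def2-SVP and at B3LYP-D3(BJ)/def2-SVP.

How often such an estimate holds was counted on some computed cases of the class; for further cases it may hold less often.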